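Look at what sits on the reacting atoms, and keep this reaction in front of you: `C1CC([N+:8]#[C-:10])C1.CS[c:9]1[n:6][n:2][c:11](SC)[n:4][n:5]1>>CS[C@:9]12[C:10](=[N:8]C3CCC3)[C@:11](SC)([N:2]=[N:6]1)[N:4]=[N:5]2`. On the left, C10 is the terminal carbon of the isocyanide. It is bound to N8 alone, and N8 carries the cyclobutyl ring. The other partner is a six-membered ring of two carbons and four nitrogens, and each of its carbons, C9 and C11, bears a methylthio group. These two carbons stand opposite each other in the ring. What must change? Read the right-hand side: C10-C9 and C10-C11 form, so two new bonds end on one carbon. That carbon now bridges C9 and C11, and its triple bond to N8 drops to a double bond. N5-N4 and N2-N6 rise to a double bond, while C9-N5, C9-N6, N4-C11 and C11-N2 drop to a single bond.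

As drawn, from left to right, this step is a [4+1] cycloaddition of an isocyanide to a 1,2,4,5-tetrazine.

You have the saddle point and the minima on both sides from an optimisation at B3LYP-D3(BJ)/def2-SVP, and each other level here is a single point on those geometries. So what are your questions? How high is the barrier at each level, how far apart do the levels put it, and which side of the reaction lies lower?

Here the level is B3LYP-D3(BJ)/def2-SVP in the gas phase, energies are told in electronic energy and a barrier is measured from the separated molecules, save where something else is named. Start with the barrier at the level of the geometry: you have a 15.0 kcal/mol barrier at B3LYP-D3(BJ)/def2-SVP in the gas phase, in electronic energy, above the separated molecules. The first single point returns a 15.2 kcal/mol barrier at M06-2X/6-31G(d)//B3LYP-D3(BJ)/def2-SVP in the gas phase, in electronic energy, above the separated molecules. And the second single point? It returns a 17.3 kcal/mol barrier at ωB97X-D/6-311+G(d,p)//B3LYP-D3(BJ)/def2-SVP in the gas phase, in electronic energy, above the separated molecules.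

Now compare the two sides of the reaction. The level of the geometry gives a 1.4 kcal/mol reaction energy at B3LYP-D3(BJ)/def2-SVP in the gas phase, in electronic energy, between the separate, relaxed molecules of the two sides. From the first single point you get a -2.6 kcal/mol reaction energy at M06-2X/6-31G(d)//B3LYP-D3(BJ)/def2-SVP in the gas phase, in electronic energy, between the separate, relaxed molecules of the two sides. The second single point yields a -1.9 kcal/mol reaction energy at ωB97X-D/6-311+G(d,p)//B3LYP-D3(BJ)/def2-SVP in the gas phase, in electronic energy, between the separate, relaxed molecules of the two sides.

Back to the barrier, and now to the shifts, in the same order of levels. Going from B3LYP-D3(BJ)/def2-SVP to M06-2X/6-31G(d)//B3LYP-D3(BJ)/def2-SVP, in electronic energy in the gas phase, moves the barrier, counted from the separated molecules, by 0.2 kcal/mol: the two values count as about the same. What about the second single point? Going from B3LYP-D3(BJ)/def2-SVP to ωB97X-D/6-311+G(d,p)//B3LYP-D3(BJ)/def2-SVP, in electronic energy in the gas phase, raises the barrier, counted from the separated molecules, by 2.3 kcal/mol.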